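`CC(=O)[C:8]#[N+:1][N-:3]C.N#C[C:6]#[CH:7]`

What would come to mind on seeing only the two drawn molecules? The forecaster thought of a single ring closure in which both new bonds are made in one go. I retell its reasoning before I let any computed value in.

The forecaster reasoned that the product ring would lie a long way below the reactants in energy. It reasoned that the saddle point should therefore come well before the midpoint of the change. To the forecaster, C8 was the more nucleophilic end of its molecule, even with the acetyl group on it. It thought N3, with its methyl group, would be the less nucleophilic end. On the alkyne the forecaster pictured the cyano group polarising the triple bond. It expected the carbon that bears hydrogen, C7, to be the electrophilic site. From this the forecaster concluded that the C8-C7 contact should be the shorter of the two at the saddle point, and that the N3-C6 contact should be considerably longer. For the height of the climb the forecaster argued that both molecules should be reactive toward each other. It thought the acetyl group would take away some donor ability. It expected a low barrier from the complex.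

Now I go through the structures myself. Names come before anything else: partner A is `C[N-:3][N+:1]#[C:8]C(C)=O`, which bears N1, N3 and C8, and partner B is `[CH:7]#[C:6]C#N`, which bears C6 and C7. The whole change reads `CC(=O)[C:8]#[N+:1][N-:3]C.N#C[C:6]#[CH:7]>>CC(=O)[c:8]1[n:1][n:3](C)[c:6](C#N)[cH:7]1`. C8-C7 forms. N3-C6 forms. The product `CC(=O)c1cc(C#N)n(C)n1` holds a ring of five atoms, with the methyl group on one nitrogen and the cyano group on the carbon next to it. That is all the drawing tells me. I move on to the geometry.

Where do the two contacts stand at the saddle point? I take the carbon-carbon contact. The optimised structure has a C8-C7 distance of 2.25 Å at the transition state. The forecast of 2.15 Å for C8-C7 is 0.10 Å shorter than the calculated value and counts as a hit. I commit to that and go to the other contact. There I find an N3-C6 distance of 2.63 Å. On this second length, the forecast of 2.45 Å for N3-C6 is 0.18 Å shorter than the calculated value.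

Is this a true saddle point? The vibrational analysis shows a single imaginary frequency of 316i cm-1. In that motion C8-C7 makes up 87% of the stretching of the two forming bonds in the imaginary mode. Good. Next question: how far have the bonds come? I need a definition for that: by bond order is meant the Wiberg bond order in the IAO basis, by charge the IAO charge, at B3LYP-D3(BJ)/def2-SVP. With it in hand, C8-C7 has covered 16% of the way to its product bond order at the transition state, and N3-C6 has covered 8% of the way to its product bond order. One further figure on this: the two forming bonds have made 12% of their change in bond order on average. Turning to the position of the saddle point on the path, the blind forecast that the transition state would be early holds: this is an early transition state.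

What pays for the approach? I need energies now, and a convention for them: energies are given in electronic energy with zero-point energy at B3LYP-D3(BJ)/def2-TZVP//B3LYP-D3(BJ)/def2-SVP in the gas phase, unless something else is named, and a barrier is counted from the complex of the two partners. I split the climb into its parts. The 10.1 kcal/mol of electronic energy to distort partner A, the 2.1 kcal/mol of electronic energy to distort partner B and the electronic interaction energy of -14.0 kcal/mol between them add up to the barrier of -1.8 kcal/mol in electronic energy above the separated molecules at B3LYP-D3(BJ)/def2-SVP in the gas phase. I note the parts and go on.

What lies at the far end? Between the two minima the calculation finds a reaction energy of -94.8 kcal/mol in electronic energy with zero-point energy between the minima at the two ends of the path at B3LYP-D3(BJ)/def2-TZVP//B3LYP-D3(BJ)/def2-SVP in the gas phase.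

One question is left: how high is the climb from the complex? In the calculation this step has a 7.2 kcal/mol barrier in electronic energy with zero-point energy above the complex of the two partners at B3LYP-D3(BJ)/def2-TZVP//B3LYP-D3(BJ)/def2-SVP in the gas phase. The blind forecast of 10.0 kcal/mol for the barrier in electronic energy with zero-point energy above the complex of the two partners at B3LYP-D3(BJ)/def2-TZVP//B3LYP-D3(BJ)/def2-SVP in the gas phase lies 2.8 kcal/mol over the calculated value. For steps much like this one the more reliable ωB97M-V/def2-TZVP puts the reaction energy about 11 kcal/mol lower than B3LYP-D3(BJ)/def2-TZVP does, which would make it about -106 kcal/mol with zero-point energy for this step.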